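`C[C@@:4]12CC[C@@H:9]([N:3]=[N:5]1)[N:7]=[N:6]2>>C[C:4]1=[N:5][N:3]=[CH:9]CC1.[N:7]#[N:6]`

`CCS[C@H]1C[C@@H:9]2[N:3]=[N:5][C@@:4]1(C)[N:6]=[N:7]2>>CCS[C@H]1C[CH:9]=[N:3][N:5]=[C:4]1C.[N:7]#[N:6]`

Each of the two reactions drawn here, read from left to right, is a retro-Diels-Alder loss of dinitrogen from the bridged adduct of an azine and an alkene or allene.

Common to the hydrogen member and the ethylthio member is a bicyclic core with two bridgehead carbons, C4 and C9. Three bridges of two atoms each join them: one of two carbons, one running through N5 and N3, and one through N6 and N7. C4 carries a methyl group, and C9 carries a hydrogen. In both members, the bonds C4-N6 and N7-C9 break, and no bond forms between atoms that were apart. That frees the bridge of N6 and N7 as dinitrogen: N6-N7 rises to a triple bond. In the ring that remains, C4-N5 rises to a double bond, C9-N3 rises to a double bond, and N3-N5 drops to a single bond.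

The one change between the members lies on the carbon bridge. In the hydrogen member, both bridge carbons are plain methylene groups. In the ethylthio member, the bridge carbon bonded to C4 carries an ethylthio group in place of a hydrogen. That carbon neither gains nor loses a bond in the drawing; it stands next to C4, a reacting atom. Each reaction gives dinitrogen and a six-membered ring of four carbons and two nitrogens, and in the ethylthio member this ring still bears the ethylthio group.

No structure is optimised anew for either level: the geometries are those of B3LYP-D3(BJ)/def2-SVP; which barrier is the lower is said only for gaps over 1.0 kcal/mol; a barrier means, for both members, the height above the reactant at its lowest located minimum; every barrier below is an electronic energy in the gas phase.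

The hydrogen member comes to a barrier of 9.8 kcal/mol at B3LYP-D3(BJ)/def2-SVP, the ethylthio member to one of 10.9 kcal/mol: the two lie 1.1 kcal/mol apart, and the hydrogen member has the lower barrier.

At B3LYP-D3(BJ)/def2-TZVP, the hydrogen member has a barrier of 8.6 kcal/mol and the ethylthio member one of 9.5 kcal/mol: the two lie 0.9 kcal/mol apart, too close to call.

From B3LYP-D3(BJ)/def2-SVP to B3LYP-D3(BJ)/def2-TZVP the hydrogen member's barrier moves by -1.2 kcal/mol and the ethylthio member's by -1.4 kcal/mol: the gap (the ethylthio member's barrier less the hydrogen member's) goes from +1.1 kcal/mol to +0.9 kcal/mol and so moves by 0.2 kcal/mol.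

Among 416 counted pairs that 385 reactions of the class form, a single barrier moves by a median of 1.3 kcal/mol, the gap of a pair by a median of 0.1 kcal/mol, signs left aside; eight of ten gaps stay within 0.3 kcal/mol; the order that is called at B3LYP-D3(BJ)/def2-SVP, in 71 pairs, stands at B3LYP-D3(BJ)/def2-TZVP in 55, is turned round in none and is too close to call in 16; this pair is one of those counted.

Should a further pair of this class come up, the gap at B3LYP-D3(BJ)/def2-SVP carries over to B3LYP-D3(BJ)/def2-TZVP as it is, within 0.3 kcal/mol in eight cases of ten; against a gap's 0.1 kcal/mol, a barrier's own median move is 1.3 kcal/mol: twice as much or more; the 0.3 kcal/mol comes from the spread of the gaps' moves and says nothing of the error of either level.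

This pair's gap moves by 0.2 kcal/mol, within the allowance of 0.3 kcal/mol; the order of the two is called at B3LYP-D3(BJ)/def2-SVP and too close to call at B3LYP-D3(BJ)/def2-TZVP.

How often such an estimate holds was counted on some computed cases of the class; for further cases it may hold less often.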